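`C[N+:7](=[CH2:5])[CH-:6]/[CH:9]=[C:8](/c1cc(F)cc(F)c1)[CH3:3]`

How does the hydrogen H3 get from the methyl group on C8 over to C5 in this ylide, and what does the move cost?

Let's start with the drawing and take it slowly: `C[N+:7](=[CH2:5])[CH-:6]/[CH:9]=[C:8](/c1cc(F)cc(F)c1)[CH3:3]>>C[N:7]([CH3:5])/[CH:6]=[CH:9]\[C:8](c1cc(F)cc(F)c1)=[CH2:3]`. On the left, C8 carries the methyl carbon C3, which holds H3, and a phenyl ring with two fluorine atoms, and C8 has a double bond to C9. C9 is bonded to C6, which bears the formal negative charge. C6 is bonded to N7, which bears the formal positive charge, a methyl group and a double bond to the methylene carbon C5. So the chain that links the two carbons runs C3, C8, C9, C6, N7, C5.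

Now read the right-hand side. C5 has become a second methyl group on a neutral nitrogen, C3 is a methylene group doubly bonded to C8, and C6 and C9 share a double bond. The phenyl ring stays on C8 on both sides. The step drawn here, read from left to right, is a [1,6] shift of hydrogen from a methyl group, cis to the dipole on the far carbon of the vinyl group, to the methylene end of a vinyl azomethine ylide, giving an N-methyl-1-aminodiene.

Two bonds are drawn as changing at the hydrogen: H3-C5 forms and H3-C3 breaks. Along the chain, the drawing shows that C3-C8 rises to a double bond, C8-C9 drops to a single bond, C9-C6 rises to a double bond, and N7-C5 drops to a single bond.

Before we walk the path, here are two conventions. Unless something else is named, an energy here is an electronic energy at B3LYP-D3(BJ)/def2-SVP in the gas phase and a barrier is counted from the minimum at the reactant end of the path. By bond order is meant the Wiberg bond order in the IAO basis.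

Now to what the drawing leaves open. Where on the path does the transition state lie? The transition state comes at 40% of the stretch of the path in which the bonds change. Take H3 there, with its two partners C5 and C3: 40% of the way along the stretch of the path in which the bonds change, the electronic energy at B3LYP-D3(BJ)/def2-SVP in the gas phase lies 3.3 kcal/mol above the minimum at the reactant end of the path; H3-C5 measures 1.50 Å (bond order 0.36), H3-C3 measures 1.28 Å (0.58).

How high is that barrier? The calculation gives a 3.3 kcal/mol barrier at B3LYP-D3(BJ)/def2-SVP in the gas phase, in electronic energy, above the minimum at the reactant end of the path. Beside it stands a 5.2 kcal/mol barrier at ωB97M-V/def2-TZVP//B3LYP-D3(BJ)/def2-SVP in the gas phase, in electronic energy, above the minimum at the reactant end of the path.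

How far have the two bonds at H3 changed at the transition state? At the transition state the two forming and breaking bonds stand, on average, at 35% of their change in bond order; under 40% counts as early and over 60% as late, so it is early; the per cent of the stretch measures something else, the place on the way.

Now go on past the saddle point and look again at H3-C5 and H3-C3: 76% of the way along the stretch of the path in which the bonds change, the electronic energy at B3LYP-D3(BJ)/def2-SVP in the gas phase lies 10.3 kcal/mol below the minimum at the reactant end of the path; H3-C5 measures 1.12 Å (bond order 0.83), H3-C3 measures 1.75 Å (0.11). Note that the point at 76% of that stretch is not the path's end: its energy stands 9.6 kcal/mol above the minimum at the product end of the path. The whole step comes with a -19.9 kcal/mol reaction energy at B3LYP-D3(BJ)/def2-SVP in the gas phase, in electronic energy, between the minima at the two ends of the path.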